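Student: How high is the barrier when a methyl radical adds to this ring, and how far apart are the two carbons at the saddle point?

Tutor: Begin with what the forecaster had in front of it: the structures and the bonds that change, and no number of the calculation. The step as drawn is `n1[c:5]([cH:7][c:1]2n(c(=O)c(NC(=O)c3sc4c(c3)cccc4)cc2c1)C)NCCN(C)C.[CH3:8]>>C(CN(C)C)N[C:5]1=NC=C2C=C(C(=O)N([C:1]2[C@H:7]1[CH3:8])C)NC(c1sc2c(c1)cccc2)=O`. As drawn, the step is an addition of a small carbon radical to a ring carbon of a six-membered aromatic ring. Read the labels with care. C7 carries a hydrogen and lies between C5, which bears the amino side chain, and C1, which is bonded to the ring nitrogen bearing a methyl group. One bond forms, C7-C8. In the product C7 bears C8 and its hydrogen, and C7-C1 and C5-C7 are drawn as single bonds.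

From this, the forecaster reasoned that the pyridine ring would pay the main cost of the addition. It argued that the pyridone ring beside it would make this system less strongly aromatic than benzene. The forecaster thought that the radical formed would be well stabilised, with the spin spread widely through the neighbouring pi system. It assumed that methyl would bring no strong polar acceleration at C7. The soft extended pi system should still put the barrier below that for plain benzene. The forecaster expected an early transition state with a long forming bond. From these lines the forecaster concluded on one figure for the barrier and one for C7-C8 at the saddle.

Now to the calculation. Barriers start from the isolated molecules, as gas-phase electronic energy. Both energies and geometries were computed with OrbMol v2 (a neural network potential).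

For the addition at C7 the calculation gives a barrier that comes to 7.4 kcal/mol. The blind forecast of 6.5 kcal/mol for the barrier lay 0.9 kcal/mol too low. The same calculation sets the step at a reaction energy of -19.5 kcal/mol between the separate, relaxed molecules of both sides. The path was followed from a single initial conformer.

Next come the bonds around C7. The two ring bonds at this carbon appear with a C7-C1 distance of 1.39 Å at the start of the path and a C5-C7 distance of 1.39 Å at the start of the path. The same atoms show C7-C1 of length 1.50 Å at the path's end and a C5-C7 distance of 1.51 Å at the product end, beside C7-C8 at 1.55 Å at the path's end. The third picture has C7-C1 of length 1.41 Å in the transition state and a C5-C7 distance of 1.42 Å in the transition structure. For the bond that forms, the same picture has C7-C8 at 2.19 Å in the transition state. The forecast of 2.31 Å for C7-C8 lay 0.12 Å too long. The potential imitates ωB97M-V with def2-TZVPD. To agree with DFT on steps of this kind, the energy of the separated reactants was raised by four tenths of a kcal/mol.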